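`CCC[C-:6]([CH:2]=[CH2:4])[N+:1]#[C:9]C`

In both reactions the same atoms take part in the same way. C6 carries the formal negative charge and is bonded to N1 and to C2. C2 and C4 share a double bond. N1 carries the formal positive charge and is triple-bonded to C9, which bears a methyl group. Drawn for the propyl member, the step is `CCC[C-:6]([CH:2]=[CH2:4])[N+:1]#[C:9]C>>CCC[C:6]1=[CH:2][CH2:4][C:9](C)=[N:1]1`, and for the methoxy member it is `CO[C-:6]([CH:2]=[CH2:4])[N+:1]#[C:9]C>>CO[C:6]1=[CH:2][CH2:4][C:9](C)=[N:1]1`. Each product holds a ring of five atoms.

Which bonds change in the drawings? C9-C4 forms, and this new bond closes the ring. C6-C2 rises to a double bond. C2-C4 drops to a single bond, and N1-C9 drops to a double bond.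

What differs between the two reactions? Only the group on C6: a propyl chain in one member, a methoxy group in the other. C6 is neither end of the new bond C9-C4. It is bonded to C2, the neighbour of C4, and to N1, the neighbour of C9. The group therefore sits one atom away from the atoms next to the new bond, on the side of the ring opposite that bond. How does a group in this position bear on the barrier? What charges do the two ends of the new bond carry at the transition state? And where does each step end?

How high is the barrier in each member? The level is ωB97M-V/def2-TZVP//B3LYP-D3(BJ)/def2-SVP in the gas phase and the energies are given in electronic energy, unless something else is named; a barrier is counted from the reactant at its lowest located minimum. From the methoxy member to the propyl member the barrier in electronic energy above the reactant at its lowest located minimum at ωB97M-V/def2-TZVP//B3LYP-D3(BJ)/def2-SVP in the gas phase goes up by 2.0 kcal/mol, from 7.8 kcal/mol to 9.8 kcal/mol.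

What can be said of the saddle point on each path? For what comes next, by bond order is meant the Wiberg bond order in the IAO basis, by charge the IAO charge, at B3LYP-D3(BJ)/def2-SVP. The transition state is early in both members.

Which charge does C9 carry there, the atom that is bonded to N1? The charge on C9 at the transition state of the methoxy member, 0.01 e, is more negative than that at the transition state of the propyl member, 0.05 e. And the other end of the new bond, C4? The charge on C4 at the transition state of the methoxy member, -0.29 e, is more positive than that at the transition state of the propyl member, -0.32 e.

Where does each step end? Both paths close at the ring drawn above, and the reaction energy in electronic energy between the separate, relaxed molecules of the two sides at ωB97M-V/def2-TZVP//B3LYP-D3(BJ)/def2-SVP in the gas phase for the propyl member, -52.6 kcal/mol, is higher than that for the methoxy member, -54.4 kcal/mol.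

What do the two barriers look like at the level of the geometry optimisation? The barrier in electronic energy above the reactant at its lowest located minimum at B3LYP-D3(BJ)/def2-SVP in the gas phase for the propyl member, 12.6 kcal/mol, is higher than that for the methoxy member, 10.1 kcal/mol.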